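Question: follow the step `c1csc([CH:4]=[CH2:9])c1.N#Cc1cccc([C:3](=[O:1])[O:2][OH:10])c1>>c1csc([C@@H:4]2[CH2:9][O:10]2)c1.N#Cc1cccc([C:3]([OH:1])=[O:2])c1` along its path, and say where the transition state lies and in what order the bonds change.

C4 is the inner carbon of the vinyl group: it bears one hydrogen and the ring that holds sulfur, bonded at the ring carbon next to the sulfur atom. C9 is the methylene end of the same double bond. In the other reactant, O10 stands at the open end of the peroxy chain and carries H10, and O2 links O10 to the carbonyl carbon C3. C3 bears the carbonyl oxygen O1 and a benzene ring, and that ring has a cyano group meta to C3. The atoms O1, C3, O2 and O10 thus form one chain, with H10 at its end. Three bonds form, C9-O10, C4-O10 and H10-O1, and two break, O10-H10 and O10-O2. C9-C4 drops to a single bond, C3-O1 drops to a single bond, and O2-C3 rises to a double bond. O10 ends up bridging C4 and C9 in `c1csc([C@@H:4]2[CH2:9][O:10]2)c1`, and H10 ends up on O1 in `N#Cc1cccc(C(=O)O)c1`.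

The step drawn here, read from left to right, is an epoxidation of an alkene by a peracid (the Prilezhaev reaction).

What follows is electronic energy at B3LYP-D3(BJ)/def2-SVP in the gas phase wherever nothing else is named, with each barrier counted from the complex of the two partners. In addition, the bond orders are of Wiberg's kind, in the IAO basis.

Where does the transition state lie? The transition state lies at 25% of the stretch of the path in which the bonds change. Reaching that point costs, in the calculation, a barrier of 20.4 kcal/mol in electronic energy above the complex of the two partners at B3LYP-D3(BJ)/def2-SVP in the gas phase. Beside it stands a barrier of 29.3 kcal/mol in electronic energy above the complex of the two partners at ωB97M-V/def2-TZVP//B3LYP-D3(BJ)/def2-SVP in the gas phase.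

How far have the bonds come there? Judged by how far the bond changes have come at the transition state, 22% on average (under 40% early, over 60% late), the transition state is early; the per cent of the stretch says where it lies on the way, which is another measure. Look at O10 and H10 at this saddle point: 25% into the stretch of the path in which the bonds change, the electronic energy at B3LYP-D3(BJ)/def2-SVP in the gas phase stands at 20.4 kcal/mol above the complex of the two partners; C9-O10 is 1.98 Å long (bond order 0.35), C4-O10 is 2.40 Å long (0.15), H10-O1 is 1.71 Å long (0.12), O10-H10 is 1.00 Å long (0.74), O10-O2 is 1.79 Å long (0.54).

Which of the two new bonds to O10 has come further there? At the transition state, C4-O10 is less advanced than C9-O10. And how does the loss of O10-O2 compare with the loss of O10-H10? At the transition state, O10-H10 is less advanced than O10-O2.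

Do the bonds change together or one after the other? Along the path C4-O10 lags behind C9-O10, and along the path O10-O2 changes before O10-H10. What of the two bonds to H10? Along the path H10-O1 and O10-H10 change together. The path runs in two stages through a single transition state, with no minimum between them.

Where on the stretch do O10-O2 and C9-O10 reach the midpoint of their change? O10-O2 is half changed at 28% of the stretch of the path in which the bonds change, and C9-O10 is half changed at 31% of that stretch. And where do C4-O10 and H10-O1 reach it? C4-O10 is half changed at 80% of that stretch, and H10-O1 is half changed at 84% of that stretch.

Now look at C4-O10 and H10-O1 once more: 77% into the stretch of the path in which the bonds change, the electronic energy at B3LYP-D3(BJ)/def2-SVP in the gas phase stands at 3.7 kcal/mol below the complex of the two partners; C9-O10 is 1.42 Å long (bond order 0.93), C4-O10 is 1.98 Å long (0.41), H10-O1 is 1.50 Å long (0.27), O10-H10 is 1.09 Å long (0.59), O10-O2 is 2.34 Å long (0.06). At 77% of that stretch the path is not yet at its end: the energy there lies 45.8 kcal/mol above the minimum at the product end of the path. The step as a whole carries a -49.5 kcal/mol reaction energy in electronic energy between the minima at the two ends of the path at B3LYP-D3(BJ)/def2-SVP in the gas phase.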